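The bonds to be made and broken can be read, by their atom labels, from this drawing: `c1ccc([N+:8](=[CH2:4])[O-:1])cc1.O=C1OC[CH:9]=[CH:3]1>>O=C1OC[C@H:9]2[O:1][N:8](c3ccccc3)[CH2:4][C@@H:3]12`. The step drawn here, read from left to right, is a 1,3-dipolar cycloaddition of a nitrone to an alkene.

Two bonds form: C4-C3 and O1-C9. No drawn bond breaks outright; C4-N8 drops to a single bond, and C3-C9 drops to a single bond. The nitrone `[CH2:4]=[N+:8]([O-:1])c1ccccc1` brings a chain of three atoms: O1, N8 and C4. N8 stands in the middle, carries the formal positive charge and bears the phenyl ring. O1 carries the formal negative charge. C4 is a methylene end, double-bonded to N8. The alkene `O=C1[CH:3]=[CH:9]CO1` is a lactone whose ring has five atoms: a carbonyl carbon, the ring oxygen, a ring methylene, C9 and C3. The double bond joins C3 and C9, and each of these two carbons bears one hydrogen. C3 stands next to the carbonyl carbon, and C9 stands next to the ring methylene. In the product `O=C1OC[C@H:9]2[O:1][N:8](c3ccccc3)[CH2:4][C@@H:3]12` the formal charges are gone. O1, N8, C4, C3 and C9 make up a new ring of five atoms, and this ring shares the C3-C9 edge with the lactone ring. C3 and C9 are drawn there as stereocentres, each with a set configuration.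

One level serves throughout, B3LYP-D3(BJ)/def2-SVP, and the energies are electronic; a barrier is counted from the separated molecules; every structure stays as optimised in the gas phase; a solvent model changes the energy alone. The path computed for this step runs through the endo saddle point. In a conductor-like polarizable continuum model of acetonitrile this step's barrier is 4.0 kcal/mol; in the SMD (solvation model based on density) continuum model of acetonitrile it is 3.6 kcal/mol, and the shift is -0.4 kcal/mol. Looking at all 513 counted steps of this class, the shift of the barrier has -0.6 kcal/mol as its median and -1.0 kcal/mol to -0.1 kcal/mol as the span of eight in ten; this step belongs to those counted and lies within that span. For a further step that belongs to this class, take 0.6 kcal/mol off the value in the conductor-like model of acetonitrile, and the result estimates that step's barrier in the SMD model of acetonitrile; that estimate has a margin of 0.5 kcal/mol (so far does the span reach from its median); what the margin covers is the shift's spread among the counted steps, not a model's error; more than half of the median shift is margin here (0.5 kcal/mol of 0.6 kcal/mol): the direction carries to a further step, the size much less so. For the step at hand, 4.0 kcal/mol less 0.6 kcal/mol gives 3.4 kcal/mol; the barrier computed in the SMD model of acetonitrile is 3.6 kcal/mol; the gap, 0.2 kcal/mol, lies inside the margin; had nothing been taken off, 0.4 kcal/mol would lie between the two.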